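Notes to self on this step. Reading the drawing: in the six-membered ring of `O=c1[cH:5][cH:4][cH:1][cH:9]o1`, C9 is bonded to the ring oxygen, C5 is bonded to the carbonyl carbon, and C1 and C4 lie between them, each carrying a hydrogen. In `[CH2:8]=[CH:6]c1cccc(Cl)c1`, C6 carries the aryl ring with its chlorine, and C8 is the bare methylene end of the vinyl group.

The whole step as drawn: `O=c1o[cH:9][cH:1][cH:4][cH:5]1.Clc1cccc([CH:6]=[CH2:8])c1>>O=C1O[C@@H:9]2[CH:1]=[CH:4][C@H:5]1[C@@H:6](c1cccc(Cl)c1)[CH2:8]2`.

As drawn, from left to right, this step is a Diels-Alder reaction of a 2-pyrone with an alkene.

Two bonds form: C5-C6 and C9-C8. In the product drawing C1 and C4 share a double bond, the C6-C8, C4-C5 and C1-C9 bonds have become single, C5 and C9 are the bridgeheads, and the aryl group is still on C6.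

From these structures the forecaster expected a sluggish step. It reasoned that the pyrone ring would pay for losing its delocalization. It thought the aryl group on C6 would give weak activation at best. The forecaster reasoned that C6 would spread the developing radical-like character into its aryl ring. It concluded that C9-C8 would be the more advanced bond, with C5-C6 trailing. It expected both bonds to form in a single concerted stage with no intermediate. The forecaster judged the transition state central, roughly midway between the two ends.

Now the path, with the conventions noted once. The level is B3LYP-D3(BJ)/def2-SVP in the gas phase and the energies are given in electronic energy, unless something else is named; a barrier is counted from the complex of the two partners. Bond orders are Wiberg bond orders in the IAO basis.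

In the calculation, C5-C6 and C9-C8 are the pairs to watch: at 4% of the stretch of the path in which the bonds change the electronic energy at B3LYP-D3(BJ)/def2-SVP in the gas phase is 10.4 kcal/mol above the complex of the two partners, with C5-C6 at 2.80 Å (bond order 0.04), C9-C8 at 2.54 Å (0.07).

Where does the transition state lie on this stretch? The transition state comes at 43% of the stretch of the path in which the bonds change. The blind forecast that the transition state would be central does not hold: judged by how far the bond changes have come, the transition state is early.

Next, the height of the climb. The computed climb comes out as a barrier of 25.6 kcal/mol in electronic energy above the complex of the two partners at ωB97M-V/def2-TZVP//B3LYP-D3(BJ)/def2-SVP in the gas phase. Beside it stands a barrier of 22.9 kcal/mol in electronic energy above the complex of the two partners at B3LYP-D3(BJ)/def2-SVP in the gas phase. The blind forecast of 27.0 kcal/mol for the barrier in electronic energy above the complex of the two partners at B3LYP-D3(BJ)/def2-SVP in the gas phase came out 4.1 kcal/mol too high.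

Do C5-C6 and C9-C8 change together or one after the other? The blind forecast that the path would run in one stage holds: along the path the bonds change in one stage. As for the sequence, the forecast that C9-C8 would change before C5-C6 along the path holds: along the path C9-C8 changes before C5-C6. Along the way, C9-C8 is half changed at 42% of the stretch of the path in which the bonds change, and C5-C6 is half changed at 61% of that stretch. C9-C8 is further along than C5-C6 at the transition state.

Back to the distances C5-C6 and C9-C8: at 76% of the stretch of the path in which the bonds change the electronic energy at B3LYP-D3(BJ)/def2-SVP in the gas phase is 8.6 kcal/mol above the complex of the two partners, with C5-C6 at 2.13 Å (bond order 0.62), C9-C8 at 1.60 Å (0.91).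

At 76% of that stretch the path is not yet at its end: the energy there lies 22.5 kcal/mol above the minimum at the product end of the path. The calculation gives a reaction energy of -13.9 kcal/mol in electronic energy between the minima at the two ends of the path at B3LYP-D3(BJ)/def2-SVP in the gas phase. B3LYP-D3(BJ)/def2-SVP puts this step's reaction energy too high: on the same geometries ωB97M-V/def2-TZVP gives -21.4 kcal/mol.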